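Seeing `C1C[N+:3]([O-:1])=[CH:4]C1.C[C:6](CO)=[CH2:5]>>C[C@:6]1(CO)[C@@H:4]2CCC[N:3]2[O:1][CH2:5]1`, the forecaster thought that the awkward meeting would be the one between C4 and C6. As drawn, from left to right, this step is a 1,3-dipolar cycloaddition of a nitrone to an alkene. Partner A is `[O-:1][N+:3]1=[CH:4]CCC1`, which bears O1, N3 and C4, and partner B is `[CH2:5]=[C:6](C)CO`, which bears C5 and C6.

What can be read off the drawing alone? C4 is a ring carbon doubly bonded to N3, and N3 carries O1. C6 bears a methyl group and a hydroxymethyl group, while C5 is a bare methylene end. Two bonds form, C4-C6 and O1-C5, and a new ring of five atoms closes. In the product C6 is bonded to four carbons.

What would decide the height of the barrier? The forecaster reasoned that the double bond of partner B would be only weakly activated and that no strong polarisation would help the step. The hydroxyl group might also bind to O1 in the complex, and that contact would lower the starting point and inflate a barrier counted from it. The forecaster inferred a figure for the barrier from these two thoughts.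

What about the distances at the transition state? The forecaster argued that O1-C5 should form readily at the open methylene end, and that C4-C6 should stay long because C6 would be on its way to four carbon neighbours. The forecaster guessed a figure for each of the two distances. And the transition state as a whole? The forecaster pictured it roughly midway along the path.

The first thing to establish is a saddle point that joins the two ends. The calculation locates a transition state with a single imaginary frequency of 428i cm-1. How is the motion in that mode shared out? Of the stretching of the two forming bonds in the imaginary mode, C4-C6 makes up 57%.

What is the length of the carbon-carbon bond? The optimised structure has C4-C6 measuring 2.17 Å at the transition state. The forecast of 2.35 Å for C4-C6 proved 0.18 Å too long.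

And the carbon-oxygen bond? That structure also shows O1-C5 measuring 2.01 Å. The forecast of 2.10 Å for O1-C5 proved 0.09 Å too long, which counts as a hit.

What are these distances heading for? The path finishes with C4-C6 measuring 1.55 Å at the product end of the path and O1-C5 measuring 1.43 Å.

Two distances say where the atoms stand. What has to be known next is how far the bonding has come, and for that the terms need fixing. By bond order is meant the Wiberg bond order in the IAO basis, by charge the IAO charge, at B3LYP-D3(BJ)/def2-SVP. The forming bonds show a C4-C6 bond order of 0.41 at the transition state and an O1-C5 bond order of 0.42. C4-C6 has covered 43% of the way to its product bond order, and O1-C5 has covered 44% of the way to its product bond order. The two forming bonds have made 43% of their change in bond order on average. As for its place along the path, the blind forecast that the transition state would be central holds: this is a central transition state.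

Do the two new bonds keep pace with each other? At the transition state, O1-C5 and C4-C6 are about equally far along, with a synchronicity of 0.99 at the transition state. Along the path O1-C5 and C4-C6 change together, and along the path the bonds change in one stage. What has become of the old bonds of the two partners at that point? The structure shows a C4-N3 bond order of 1.30 at the transition state, a C6-C5 bond order of 1.43 and an O1-N3 bond order of 1.21.

Which pair of frontier orbitals lies closer? The gap from the HOMO of partner B to the LUMO of partner A at B3LYP-D3(BJ)/def2-SVP, 6.5 eV, is larger than the gap from the HOMO of partner A to the LUMO of partner B at B3LYP-D3(BJ)/def2-SVP, 6.1 eV.

That leaves the energy, and a sceptic asks what it is counted from. The setting, unless another is named: electronic energy, ωB97M-V/def2-TZVP//B3LYP-D3(BJ)/def2-SVP, the gas phase, with a barrier measured from the complex of the two partners. Between the two ends of the path the calculation gives a reaction energy of -21.5 kcal/mol in electronic energy between the minima at the two ends of the path at ωB97M-V/def2-TZVP//B3LYP-D3(BJ)/def2-SVP in the gas phase. How high is the pass itself? To reach the saddle point the step must cross a barrier that comes to 26.8 kcal/mol in electronic energy above the complex of the two partners at ωB97M-V/def2-TZVP//B3LYP-D3(BJ)/def2-SVP in the gas phase. The blind forecast of 18.0 kcal/mol for the barrier in electronic energy above the complex of the two partners at ωB97M-V/def2-TZVP//B3LYP-D3(BJ)/def2-SVP in the gas phase proved 8.8 kcal/mol too low.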